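In `N([C:7](C(=O)NCCC(C)C)=[CH2:9])C(=O)C.C1C[CH:1]CCC1>>O=C([C:7](NC(=O)C)[CH2:9][CH:1]1CCCCC1)NCCC(C)C`, C7 of the substrate carries the acetamido nitrogen and the amide carbonyl group, whereas C9 is a methylene end bearing only hydrogens. C1 is the radical carbon of the cyclohexyl radical, flanked by two ring carbons. One bond forms, C9-C1, and C9-C7 becomes single. The change drawn is an addition of a carbon radical at the methylene end of an alkene that bears a carbonyl group.

What follows from these structures alone is expectation. The forecaster reasoned that the nitrogen and the carbonyl group should stabilise the radical left on C7. The step should therefore be clearly exothermic, with an early transition state. The forecaster reasoned that C9 was open, so any penalty on approach should be small. The forecaster assumed that dispersion contacts would bind the partners in the gas phase. It reasoned that some of this contact would be lost at the transition state, which would add to a barrier counted from the bound pair. The forecaster concluded that the forming C9-C1 bond should have the length usual for an early carbon radical addition.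

The source of both energies and geometries is the neural network potential OrbMol v2. Gas-phase electronic energy is meant, counted from the two partners' complex.

The saddle point has C9-C1 measuring 2.35 Å in the transition state and a C9-C7 distance of 1.36 Å at the saddle point. The forecast of 2.32 Å for C9-C1 turned out 0.03 Å too short. For comparison, the reactant has C9-C7 of length 1.33 Å at the path's reactant end, and the product has C9-C7 of length 1.49 Å at the product end of the path. The new bond in the product shows a C9-C1 length of 1.54 Å at the product end.

How high is the step? The calculation arrives at a 4.9 kcal/mol barrier. On the height of the step, the blind forecast of 6.5 kcal/mol for the barrier came out 1.6 kcal/mol too high. For the addition as a whole, the computed result is a -32.3 kcal/mol reaction energy between the path's two minima. The start is one located arrangement of the partners, in one conformer, which need not be the lowest. The potential imitates ωB97M-V with def2-TZVPD.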